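I look at the step the forecaster looked at: `F/[C:9](=[CH:5]\CCC[CH:1]=[CH2:2])[CH:7]=[CH2:6]>>F[C:9]1=[CH:7][CH2:6][CH2:2][C@@H:1]2CCC[C@@H:5]21`. The forecaster thought at once of a diene and a terminal alkene tied to one tether. As drawn, from left to right, this step is an intramolecular Diels-Alder reaction.

I read the atoms now. C5, C9, C7 and C6 make a four-carbon unit. C5-C9 and C7-C6 are drawn double, and C9 carries the fluorine. C1-C2 is the terminal double bond. Three methylene groups link C5 to C1. I commit to the bond changes. C5-C1 forms. C6-C2 forms. C9-C7 rises to a double bond. C5-C9 drops to a single bond. C7-C6 drops to a single bond. C1-C2 drops to a single bond. The product holds a five-membered ring fused to a six-membered ring. The fluorine stays on the six-membered ring.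

I follow the forecaster's reasoning next. The forecaster reasoned that both partners were essentially unactivated. It judged that the fluorine on C9 would polarise the diene a little. The barrier should be that of a plain hydrocarbon diene adding to a plain terminal alkene. The tether should lower it somewhat. Closing that tether into a five-membered ring should push it back up. The forecaster concluded with one figure for the barrier from that balance. It expected the two partial bonds to differ a little. It expected C5-C1 to stay longer because it joins the two more substituted carbons. It expected C6-C2 to be shorter because it joins two terminal methylene carbons. It expected a central transition state, midway along the path.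

I turn to the calculation. The saddle point has a single imaginary frequency of 502i cm-1. The path runs in one stage. The ring fusion at the saddle point is cis.

I take the new bonds one at a time. The optimised structure has a C5-C1 distance of 2.33 Å at the transition state. The forecast of 2.30 Å for C5-C1 proved 0.03 Å too short, which counts as a hit. The other new bond stands at a C6-C2 distance of 2.17 Å. The forecast of 2.18 Å for C6-C2 proved 0.01 Å too long, which counts as a hit. The imaginary mode gets its own look. Of the stretching of the two forming bonds in the imaginary mode, C5-C1 makes up 39%. I want a yardstick for those distances. The product has a C5-C1 distance of 1.55 Å at the product end of the path and a C6-C2 distance of 1.53 Å.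

Now I want bond orders. Bond orders are Wiberg bond orders in the IAO basis and charges are IAO charges, at B3LYP-D3(BJ)/def2-SVP. The two new bonds show a C5-C1 bond order of 0.31 at the transition state and a C6-C2 bond order of 0.41. The three bonds drawn double in the reactant stand at a C5-C9 bond order of 1.46, a C7-C6 bond order of 1.48 and a C1-C2 bond order of 1.52. The remaining bond shows a C9-C7 bond order of 1.34. How far has each new bond come? C5-C1 has made 32% of its change in bond order, and C6-C2 has made 40% of its change in bond order. On average the two forming bonds stand at 36% of their change in bond order. On the position of the saddle point along the path, the blind forecast that the transition state would be central does not hold: the saddle point is early.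

Now I need the energies. Unless something else is named, barriers are counted from the minimum at the reactant end of the path and given in free energy (harmonic, 1 atm), in the gas phase, at ωB97M-V/def2-TZVP//B3LYP-D3(BJ)/def2-SVP. The whole step comes to a reaction energy of -34.9 kcal/mol at ωB97M-V/def2-TZVP//B3LYP-D3(BJ)/def2-SVP in the gas phase, in free energy (harmonic, 1 atm), between the minima at the two ends of the path. How much does the medium move the climb? At B3LYP-D3(BJ)/def2-SVP, in electronic energy, the SMD (solvation model based on density) continuum model of acetonitrile in place of the gas phase moves the barrier, counted from the reactant at its lowest located minimum, by 0.1 kcal/mol: the two values count as about the same. At B3LYP-D3(BJ)/def2-SVP, in electronic energy, the SMD (solvation model based on density) continuum model of toluene in place of the gas phase moves the barrier, counted from the reactant at its lowest located minimum, by 0.1 kcal/mol: the two values count as about the same. I finish on the climb itself. One set of structures, the saddle point and the minima on both sides as optimised at B3LYP-D3(BJ)/def2-SVP, gives a barrier in free energy (harmonic, 1 atm) above the minimum at the reactant end of the path in the gas phase of 23.1 kcal/mol at B3LYP-D3(BJ)/def2-SVP, 27.6 kcal/mol at M06-2X/def2-TZVP, 20.7 kcal/mol at PBE0-D3(BJ)/def2-SVP, 27.2 kcal/mol at ωB97X-D/def2-SVP and 28.4 kcal/mol at ωB97M-V/def2-TZVP. The blind forecast of 27.5 kcal/mol for the barrier in free energy (harmonic, 1 atm) above the minimum at the reactant end of the path at ωB97M-V/def2-TZVP//B3LYP-D3(BJ)/def2-SVP in the gas phase proved 0.9 kcal/mol too low, which counts as a hit.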